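Start with what sits where. In `O=[C:9]=[CH:1]Cl` the chlorine stands on C1, and C1 is double-bonded to C9, which in turn carries a doubly bonded oxygen. In `N#Cc1cccc([CH:7]=[O:8])c1`, C7 holds one hydrogen, a double bond to O8 and a benzene ring, and a cyano group sits on that ring in the meta position. Two bonds form in this step, C1-C7 and C9-O8, while C1-C9 drops to a single bond and C7-O8 drops to a single bond. The product, `N#Cc1cccc([C@H]2OC(=O)[C@H]2Cl)c1`, is built around a four-membered ring that holds one oxygen.

From the structures one would expect a single step that closes both new bonds. The forecaster reasoned that the chlorine would make C1 less nucleophilic. It reasoned that the cyano group would make C7 more electrophilic and would help the C1-C7 bond along. The forecaster thought that an uncatalysed reaction would still demand charge separation and distortion. The forecaster reasoned that swapping double bonds for the new single bonds should release energy, but that the four-membered ring should temper the gain.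

Now for figures: what follows is electronic energy at ωB97M-V/def2-TZVP on geometries from B3LYP-D3(BJ)/def2-SVP in the gas phase wherever nothing else is named, with each barrier counted from the separated molecules. For the climb to the saddle point, the calculation finds a barrier in electronic energy above the separated molecules at ωB97M-V/def2-TZVP//B3LYP-D3(BJ)/def2-SVP in the gas phase that comes to 18.8 kcal/mol. The blind forecast of 25.0 kcal/mol for the barrier in electronic energy above the separated molecules at ωB97M-V/def2-TZVP//B3LYP-D3(BJ)/def2-SVP in the gas phase was 6.2 kcal/mol too high. Going all the way to the product, the computed result is a -34.6 kcal/mol reaction energy in electronic energy between the separate, relaxed molecules of the two sides at ωB97M-V/def2-TZVP//B3LYP-D3(BJ)/def2-SVP in the gas phase. On this second figure, the blind forecast of -25.0 kcal/mol for the reaction energy in electronic energy between the separate, relaxed molecules of the two sides at ωB97M-V/def2-TZVP//B3LYP-D3(BJ)/def2-SVP in the gas phase was 9.6 kcal/mol too high.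

The same saddle point can be quoted in other kinds of energy, and anyone reading the number needs to know which kind is meant. Zero-point energy comes in next: going from electronic energy to electronic energy with zero-point energy at B3LYP-D3(BJ)/def2-SVP in the gas phase raises the barrier, counted from the separated molecules, by 1.2 kcal/mol. The enthalpy of activation is the heat that has to be put in at constant pressure to bring the separated molecules up to the saddle point. For this step the calculation reports a barrier in enthalpy above the separated molecules at ωB97M-V/def2-TZVP//B3LYP-D3(BJ)/def2-SVP in the gas phase that comes to 19.5 kcal/mol. Next comes free energy, at a barrier in free energy (harmonic, 1 atm) above the separated molecules at ωB97M-V/def2-TZVP//B3LYP-D3(BJ)/def2-SVP in the gas phase that comes to 32.7 kcal/mol. Going from electronic energy to free energy (harmonic, 1 atm) at B3LYP-D3(BJ)/def2-SVP in the gas phase raises the barrier, counted from the separated molecules, by 13.8 kcal/mol. Handling the low modes after Grimme brings a barrier in free energy (low modes after Grimme, 1 atm) above the separated molecules at ωB97M-V/def2-TZVP//B3LYP-D3(BJ)/def2-SVP in the gas phase that comes to 33.6 kcal/mol. Finally, the standard state: the calculation arrives at a barrier in free energy (harmonic, 1 M) above the separated molecules at ωB97M-V/def2-TZVP//B3LYP-D3(BJ)/def2-SVP in the gas phase that comes to 30.8 kcal/mol, and at a barrier in free energy (low modes after Grimme, 1 M) above the separated molecules at ωB97M-V/def2-TZVP//B3LYP-D3(BJ)/def2-SVP in the gas phase that comes to 31.7 kcal/mol.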